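`O=[c:9]1[o:5][n:1][c:8](-[c:7]2ccc(Cl)s2)[o:3]1`

A: Start with the ring as drawn. It has five atoms: C9, O5, N1, C8 and O3. C8 bears a chlorothiophene ring, joined through C7, and is also bonded to O3 and N1. C9 carries an exocyclic oxygen and is bonded to O3 and O5. N1 has O5 as its other neighbour.

B: Show the whole step.

A: `O=[c:9]1[o:5][n:1][c:8](-[c:7]2ccc(Cl)s2)[o:3]1>>O=[C:9]=[O:5].Clc1cc[c:7]([N:1]=[C:8]=[O:3])s1`

A: The step drawn here, read from left to right, is a loss of carbon dioxide from a dioxazolone to an isocyanate (the Lossen type).

B: Which bonds have to change?

A: C7-N1 forms, while C7-C8, N1-O5 and C9-O3 break.

B: What would one expect from the structures alone?

A: The forecaster reasoned that N1-O5 would be the weakest link of the ring. It expected the stretching of that bond to cost least and to make N1 electron-deficient. That deficiency should invite the thienyl group to move from C8 to N1.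

B: And the other bonds?

A: The forecaster pictured the saddle with N1-O5 largely broken and C7-N1 hardly started. That would make the transition state early. The migration and the cleavage of C9-O3 would then come as a second phase of the descent, which would give a path of two stages through one saddle.

B: And the barrier?

A: It should be that of a homolysis-like cleavage of N1-O5, eased by the donating thienyl group.

B: Then follow the path.

A: It needs its terms. Energies are given in electronic energy at B3LYP-D3(BJ)/def2-SVP in the gas phase, unless something else is named, and a barrier is counted from the minimum at the reactant end of the path. The charges are IAO charges and the bond orders are of Wiberg's kind, in the IAO basis.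

B: Where does the transition state lie?

A: The transition state comes at 33% of the stretch of the path in which the bonds change.

B: And the four drawn bonds at that point, C7-N1, C7-C8, N1-O5 and C9-O3?

A: 33% into the stretch of the path in which the bonds change, the electronic energy at B3LYP-D3(BJ)/def2-SVP in the gas phase stands at 39.9 kcal/mol above the minimum at the reactant end of the path; C7-N1 is 2.12 Å long (bond order 0.19), C7-C8 is 1.50 Å long (0.90), N1-O5 is 1.93 Å long (0.35), C9-O3 is 2.07 Å long (0.23). The forecast that C9-O3 would break on the descent does not hold: that bond is already largely broken at the transition state.

B: How high is that point?

A: The climb comes out as a barrier of 39.9 kcal/mol in electronic energy above the minimum at the reactant end of the path at B3LYP-D3(BJ)/def2-SVP in the gas phase. Beside it stands a barrier of 43.3 kcal/mol in electronic energy above the minimum at the reactant end of the path at ωB97M-V/def2-TZVP//B3LYP-D3(BJ)/def2-SVP in the gas phase. For that height, the blind forecast of 31.0 kcal/mol for the barrier in electronic energy above the minimum at the reactant end of the path at B3LYP-D3(BJ)/def2-SVP in the gas phase lies 8.9 kcal/mol under the calculated value. The blind forecast that the transition state would be early does not hold: judged by how far the bond changes have come, the transition state is central.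

B: Do the bonds change together or one after the other?

A: The forecast that N1-O5 would change before C7-N1 along the path holds: along the path C7-N1 lags behind N1-O5.

B: And C9-O3 and C7-C8?

A: Along the path C9-O3 changes before C7-N1, and at the transition state, C7-C8 and C7-N1 are about equally far along.

B: And the shape of the path?

A: The blind forecast that the path would run in two stages does not hold: the path runs in one stage.

B: And C7-C8 and C7-N1 at the next point to look at?

A: 99% into the stretch of the path in which the bonds change, the electronic energy at B3LYP-D3(BJ)/def2-SVP in the gas phase stands at 14.9 kcal/mol below the minimum at the reactant end of the path; C7-N1 is 1.42 Å long (bond order 0.96), C7-C8 is 2.05 Å long (0.08), N1-O5 is 2.74 Å long (0.00), C9-O3 is 2.59 Å long (0.01). At 99% of that stretch the path is not yet at its end: the energy there lies 29.4 kcal/mol above the minimum at the product end of the path. The step as a whole comes to a reaction energy of -44.3 kcal/mol in electronic energy between the minima at the two ends of the path at B3LYP-D3(BJ)/def2-SVP in the gas phase.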